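The step as drawn is `O=[C:2]=[CH:1]/[CH:5]=[C:3](/OC(F)(F)F)[CH:8]=[CH2:9]>>O=[C:2]1[CH2:9][CH:8]=[C:3](OC(F)(F)F)[CH:5]=[CH:1]1`. C2 is the ketene carbon of the reactant: it carries the oxygen and has a double bond to C1. C1 and C5 each carry one hydrogen and nothing else beyond the chain. C3 bears the trifluoromethoxy group, attached through its oxygen, and has no hydrogen. C8 carries one hydrogen, and C9 is a methylene end with two hydrogens.

The step drawn here, read from left to right, is a six-electron ring closure of a dienylketene to a cyclohexa-2,4-dienone.

The open chain of the reactant runs C2, C1, C5, C3, C8, C9, with the ketene carbon C2 at one end and the methylene carbon C9 at the other. Three carbon-carbon double bonds are drawn in it: C2-C1, C5-C3 and C8-C9. Single bonds C1-C5 and C3-C8 stand between them. Between the drawn structures, one bond forms: C2-C9 joins the two ends of the chain and closes a six-membered ring of C2, C9, C8, C3, C5 and C1. No bond breaks. C1-C5 rises to a double bond, and C3-C8 rises to a double bond. C2-C1 drops to a single bond, C5-C3 drops to a single bond, and C8-C9 drops to a single bond. In the product, `O=[C:2]1[CH:1]=[CH:5][C:3](OC(F)(F)F)=[CH:8][CH2:9]1`, C2 is a ring carbonyl carbon, C9 is a ring methylene carbon with its two hydrogens, and C3 still bears the trifluoromethoxy group.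

Electronic energies in the gas phase, barriers from the reactant at its lowest located minimum; both levels on geometries from B3LYP-D3(BJ)/def2-SVP. +2.6 kcal/mol: by so much this step's barrier moves from B3LYP-D3(BJ)/def2-SVP, 11.7 kcal/mol, to ωB97M-V/def2-TZVP, 14.3 kcal/mol. The 66 steps of its class computed alike show +2.7 kcal/mol in the median for that change, eight of ten between +2.2 kcal/mol and +3.2 kcal/mol: this step lies inside that span. A next step of this class computed alike: its barrier at B3LYP-D3(BJ)/def2-SVP plus the class's median, give or take 0.5 kcal/mol, is what to expect at ωB97M-V/def2-TZVP: it held in eight of ten or more of these steps. For this step too the sum came within the allowance: 14.4 kcal/mol, 0.1 kcal/mol from its barrier at ωB97M-V/def2-TZVP; with nothing added the two barriers lie 2.6 kcal/mol apart; this step is one of the 66 steps counted.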